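A: Start with the chain as drawn, `CCO[CH2:1][CH2:8][O:9]C`. C1 is a methylene carbon that carries the ethoxy oxygen on one side and C8 on the other. C8 is a methylene too, it bears H8 and it is bonded to O9, the oxygen of the methoxy group.

B: And the products?

A: There are two fragments, `C[O+:9]=[CH-:8]` and `CCO[CH3:1]`. C1-C8 breaks, C8-H8 breaks and C1-H8 forms. C1, C8 and H8 make a ring of three atoms at the saddle point, and C8-O9 lies outside that ring. In the drawn product C8 keeps one hydrogen and O9 as its only neighbours.

B: What would one say from the structures alone, with no number at hand?

A: A forecaster reasoned that a carbon-carbon bond is given up and only a divalent carbon is gained, so the step should cost a great deal. It thought the barrier should lie above the product end, since the return should meet some barrier of its own.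

B: And the place of the saddle point?

A: The forecaster argued that so costly a step should have a late transition state, with the two carbons expected to stand apart and H8 expected to be near C1. It pictured the return as the divalent carbon meeting the carbon-hydrogen bond at its hydrogen end. The forecaster inferred that C8-H8 would change before C1-H8. The profile was expected to run in two stages, the parting of the carbons and the loosening of the hydrogen on C8 expected to come ahead of its settling on C1.

B: Then let us walk the path. Conventions, please.

A: On the energies, unless something else is named, an energy here is an electronic energy at B3LYP-D3(BJ)/def2-SVP in the gas phase, and a barrier is counted from the minimum at the reactant end of the path. On the bonds, by bond order is meant the Wiberg bond order in the IAO basis, by charge the IAO charge.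

B: Take a point on the way up. Where do the two carbons stand, and where is H8?

A: In the calculation, at 26% of the stretch of the path in which the bonds change the electronic energy at B3LYP-D3(BJ)/def2-SVP in the gas phase is 68.4 kcal/mol above the minimum at the reactant end of the path, with C1-H8 at 1.96 Å (bond order 0.03), C8-H8 at 1.10 Å (0.91), C1-C8 at 2.29 Å (0.71).

B: Where is the top?

A: The transition state comes at 40% of the stretch of the path in which the bonds change. The climb to it comes out as a barrier of 80.3 kcal/mol in electronic energy above the minimum at the reactant end of the path at B3LYP-D3(BJ)/def2-SVP in the gas phase. On the same geometries the second method has a barrier of 86.4 kcal/mol in electronic energy above the minimum at the reactant end of the path at ωB97M-V/def2-TZVP//B3LYP-D3(BJ)/def2-SVP in the gas phase.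

B: How does the height compare with what was said beforehand?

A: The blind forecast of 90.0 kcal/mol for the barrier in electronic energy above the minimum at the reactant end of the path at B3LYP-D3(BJ)/def2-SVP in the gas phase came out 9.7 kcal/mol too high.

B: And the position of the saddle point?

A: As to position, the blind forecast that the transition state would be late does not hold: judged by how far the bond changes have come, the transition state is early.

B: Which of the three ring bonds has moved on at the top?

A: The carbon-carbon one stands out: at the transition state, C1-C8 is further along than C1-H8, and C1-C8 is further along than C8-H8 at the transition state.

B: What about the two bonds to H8?

A: Their midpoints can be set side by side: C1-H8 reaches half of its change at 44% of the stretch of the path in which the bonds change, and C8-H8 reaches half of its change at 44% of that stretch. Turning to the sequence: the blind forecast that C8-H8 would change before C1-H8 along the path stays open: the calculation does not settle it.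

B: Does the profile fall into parts?

A: On the shape of the path, the forecast that the path would run in two stages does not hold: the path has a single stage.

B: Last, the product end. Look at the distance between the fragments and at the hydrogen on C1.

A: There the computed path ends like this: at 99% of the stretch of the path in which the bonds change the electronic energy at B3LYP-D3(BJ)/def2-SVP in the gas phase is 68.8 kcal/mol above the minimum at the reactant end of the path, with C1-H8 at 1.12 Å (bond order 0.89), C8-H8 at 2.02 Å (0.06), C1-C8 at 2.93 Å (0.05).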